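`C[SiH:6](C)[O:1]/[C:8](C(F)(F)F)=[CH:2]\[C:3](C(F)F)=[O:4]>>C[SiH:6](C)[O:4]/[C:3](C(F)F)=[CH:2]\[C:8](C(F)(F)F)=[O:1]`

`COC[C:3](=[O:4])/[CH:2]=[C:8](/C(F)(F)F)[O:1][SiH:6](C)C>>COC/[C:3]([O:4][SiH:6](C)C)=[CH:2]/[C:8](C(F)(F)F)=[O:1]`

Each of the two reactions drawn here, read from left to right, is a 1,5-shift of a silyl group between the two oxygens of a silyl enol ether of a 1,3-dicarbonyl compound.

Both reactions share one five-atom chain, O1, C8, C2, C3, O4, and the same silyl group: Si6 is bonded to O1 and carries two methyl groups and one hydrogen. C8 bears a trifluoromethyl group and is joined to C2 by a double bond. C3 is the carbonyl carbon, with O4 as its oxygen, and each reactant is therefore a silyl enol ether at one end of the chain and a ketone at the other. In both members O4-Si6 forms and O1-Si6 breaks. C3-C2 rises to a double bond and C8-O1 rises to a double bond; O4-C3 drops to a single bond and C2-C8 drops to a single bond. The one group that is changed stands on C3. The difluoromethyl member has there a carbon with two fluorine atoms and one hydrogen; the methoxymethyl member has a methylene carbon bearing a methoxy group. C3 itself neither forms nor breaks a bond to silicon: it is bonded directly to O4, the atom that receives Si6, and lies three bonds from O1. In each product Si6 is bonded to O4, C3 is the enol carbon that bears the changed group, and C8 is a ketone carbon with O1 as its oxygen and the trifluoromethyl group as its substituent.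

Either member's barrier starts from the reactant at its lowest located minimum; each structure is optimised at B3LYP-D3(BJ)/def2-SVP, and the harmonic frequencies are computed on it at the same level; the numbers compared are barriers at B3LYP-D3(BJ)/def2-SVP in the gas phase; two barriers that lie 1.0 kcal/mol or less apart count as too close to call; 298.15 K and 1 atm, ideal gas, are the conditions of the free energies.

In electronic energy the barrier is 11.0 kcal/mol for the difluoromethyl member and 9.5 kcal/mol for the methoxymethyl member; the methoxymethyl member's is the lower by 1.5 kcal/mol.

The difluoromethyl member comes to a barrier of 12.4 kcal/mol in free energy, the methoxymethyl member to one of 10.6 kcal/mol, a gap of 1.8 kcal/mol with the methoxymethyl member as the lower.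

From electronic energy to free energy the difluoromethyl member's barrier moves by +1.4 kcal/mol and the methoxymethyl member's by +1.1 kcal/mol; with its sign, as the methoxymethyl member's barrier less the difluoromethyl member's, the gap reads -1.5 kcal/mol and then -1.8 kcal/mol: a move of 0.3 kcal/mol.

Among 42 counted pairs that 51 reactions of the class form, by size, the median move is 1.2 kcal/mol for a barrier and 0.4 kcal/mol for a gap, and eight gaps of ten move by 0.6 kcal/mol or less; of the 16 pairs whose gap is called in electronic energy, the order in free energy is the same in 13, the reverse in none and too close to call in 3; the count takes in this pair too.

Where a further pair of the class comes in, the gap in electronic energy stands for the gap in free energy, give or take 0.6 kcal/mol in eight cases of ten; a single barrier is another matter: its median move, 1.2 kcal/mol, is at least twice the gap's, 0.4 kcal/mol; how true the harmonic treatment is lies outside these numbers.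

With 0.3 kcal/mol, the move of this pair's gap lies within the allowance of 0.6 kcal/mol; the pair's order holds: the methoxymethyl member has the lower barrier in electronic energy and in free energy.

How often such an estimate holds was counted on some computed cases of the class; for further cases it may hold less often.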